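Let us put the step on the board and read the drawing slowly. `Cc1c[c:1]([N:8]=[N+:4]=[N-:3])[n:2]cn1>>Cc1c[c:1]2[n:8][n:4][n:3][n:2]2cn1` The molecule on the left has a six-membered ring with two ring nitrogens and one methyl group. The carbon C1 carries an azide group, and next to C1 in the ring stands the nitrogen N2. In the azide group N8 is the atom bonded to C1, N4 is the central nitrogen with a formal positive charge, and N3 is the terminal nitrogen with a formal negative charge. On the other side of C1 lies a ring carbon with a hydrogen, and the next carbon along bears the methyl group. That methyl-bearing carbon is bonded to the second ring nitrogen, and one ring carbon separates that nitrogen from N2.

The molecule on the right has the same six-membered ring, now fused to a five-membered ring, and that five-membered ring holds four nitrogens. No atom on the right bears a formal charge. The bond that forms is N2-N3: the terminal atom of the azide group ends up bonded to the ring nitrogen. On the left N3 has one neighbour, N4, and on the right it is bonded to both N4 and N2. N2 has two ring neighbours on the left, and on the right it has N3 as a third neighbour. The step drawn here, read from left to right, is an azide-tetrazole ring closure.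

Before we walk the path, we fix our terms: the level is B3LYP-D3(BJ)/def2-SVP in the gas phase and the energies are given in electronic energy, unless something else is named; a barrier is counted from the minimum at the reactant end of the path. Bond orders are Wiberg bond orders in the IAO basis and charges are IAO charges. The path runs in one stage.

Our eye goes to the atoms N2 and N3: at 2% of the stretch of the path in which the bonds change the electronic energy at B3LYP-D3(BJ)/def2-SVP in the gas phase is 14.0 kcal/mol above the minimum at the reactant end of the path, with N2-N3 at 2.45 Å (bond order 0.09). Where does the transition state lie? The transition state comes at 50% of the stretch of the path in which the bonds change. How high is the barrier? The calculation gives a 20.9 kcal/mol barrier in electronic energy above the minimum at the reactant end of the path at B3LYP-D3(BJ)/def2-SVP in the gas phase. Beside it stands a 20.6 kcal/mol barrier in electronic energy above the minimum at the reactant end of the path at ωB97M-V/def2-TZVP//B3LYP-D3(BJ)/def2-SVP in the gas phase. How far has the bond change come at the transition state? Judged by how far the bond change has come at the transition state, 39% (under 40% early, over 60% late), the transition state is early; the per cent of the stretch says where it lies on the way, which is another measure. And where does N2-N3 reach half of its change? N2-N3 reaches half of its change at 60% of the stretch of the path in which the bonds change.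

We look once more at N2 and N3: at 74% of the stretch of the path in which the bonds change the electronic energy at B3LYP-D3(BJ)/def2-SVP in the gas phase is 17.5 kcal/mol above the minimum at the reactant end of the path, with N2-N3 at 1.69 Å (bond order 0.78). At 74% of that stretch the path is not yet at its end: the energy there lies 13.4 kcal/mol above the minimum at the product end of the path. The step carries a reaction energy of 4.1 kcal/mol in electronic energy between the minima at the two ends of the path at B3LYP-D3(BJ)/def2-SVP in the gas phase.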